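`N#Cc1cccc(/[C:2](=[CH:7]/[CH:6]=[CH2:5])[CH:1]=[CH2:8])c1>>N#Cc1cccc([C:2]2=[CH:1][CH2:8][CH2:5][CH:6]=[CH:7]2)c1`

`O=[N+]([O-])/[C:2](=[CH:7]/[CH:6]=[CH2:5])[CH:1]=[CH2:8]>>O=[N+]([O-])[C:2]1=[CH:1][CH2:8][CH2:5][CH:6]=[CH:7]1`

As drawn, from left to right, either reaction is a 6 pi electrocyclic ring closure.

The two structures differ in one group, the one on C2: a 3-cyanophenyl group in the 3-cyanophenyl member, a nitro group in the nitro member. In the 3-cyanophenyl member a benzene ring is attached to C2 and bears a cyano group at its meta position; in the nitro member the nitrogen of the nitro group is bonded to C2. The rest of each molecule is the same open chain of six carbons, C5, C6, C7, C2, C1 and C8, a triene with double bonds at C5-C6, C7-C2 and C1-C8. The two chain ends, C5 and C8, join in both reactions: C5-C8 forms and closes the ring. No bond breaks. Each of C5-C6, C7-C2 and C1-C8 drops to a single bond, and each of C6-C7 and C2-C1 rises to a double bond. C2 is an inner atom of the chain and no end of the new bond; it stands next to C1, which is bonded to C8. Each product is a six-membered ring, a cyclohexadiene with double bonds at C2-C1 and C6-C7, methylene carbons at C5 and C8, and the changed group on C2.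

The energies in both media rest on the geometries optimised in the gas phase; every barrier below is an electronic energy at B3LYP-D3(BJ)/def2-SVP; for either member a barrier is the height above the reactant at its lowest located minimum; which barrier is the lower is said only for gaps over 1.0 kcal/mol.

The barriers in the gas phase are 26.6 kcal/mol for the 3-cyanophenyl member and 23.7 kcal/mol for the nitro member; the gap is 2.9 kcal/mol, and the lower barrier is the nitro member's.

The 3-cyanophenyl member's barrier stands at 26.6 kcal/mol and the nitro member's at 23.3 kcal/mol in a conductor-like polarizable continuum model of acetonitrile: the two lie 3.3 kcal/mol apart, and the nitro member has the lower barrier.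

Set against the gas phase, the conductor-like model of acetonitrile moves the 3-cyanophenyl member's barrier by 0.0 kcal/mol and the nitro member's by -0.4 kcal/mol; the nitro member's barrier less the 3-cyanophenyl member's makes a gap of -2.9 kcal/mol before the change and of -3.3 kcal/mol after, a move of 0.4 kcal/mol.

Taking the counted pairs of the class together, 108 pairs of 88 reactions, a barrier's move has a median size of 0.2 kcal/mol, a gap's move one of 0.2 kcal/mol, and eight of ten gaps move by no more than 0.5 kcal/mol; counted over the 74 pairs whose gap is called in the gas phase: the same order in the conductor-like model of acetonitrile in 67, the other order in none, too close to call in 7; the count holds this pair too.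

Should a further pair of this class come up, take the gap in the gas phase as the estimate of the gap in the conductor-like model of acetonitrile, usually to within 0.5 kcal/mol; the barriers themselves move no further in this class: 0.2 kcal/mol in the median against 0.2 kcal/mol; the 0.5 kcal/mol comes from the spread of the gaps' moves and holds nothing of the error of the continuum model.

The gap of this pair moves by 0.4 kcal/mol, which lies within the 0.5 kcal/mol of eight in ten; the nitro member has the lower barrier in the gas phase and in the conductor-like model of acetonitrile alike: the order holds.

How often such an estimate holds was counted on some computed cases of the class; for further cases it may hold less often.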